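How high is the barrier when the methyl-bearing benzene ring spins on its bond to the pyridine ring? Here is the drawing: `N#[C:3][c:2]1c(N)nc(-c2nc3ccccc3[nH]2)[cH:9][c:10]1-[c:8]1[cH:1]ccc[c:5]1[CH3:4]`. The moving part is C10-C8, the single bond joining the six-membered pyridine ring to the six-membered benzene ring. The pyridine ring also carries an amino group and a benzimidazole group. What happens here is the passage of two joined aromatic rings through one plane. Next to the axis, C2 bears a cyano group, C9 bears a hydrogen, C5 bears a methyl group and C1 bears a hydrogen.

The forecaster, working from the drawing alone, took this for a biaryl with one ortho substituent on each side of the bond. It reasoned that the flat passage named here was the kinder route, because methyl and cyano sit on opposite edges and never meet. It then pictured the methyl on C5 pressing against H9 on C9 as the harder contact, and the cyano carbon C3 pressing against H1 on C1 as a milder one, the linear group being slim. It expected relief from wider angles at the ring junction, a stretched C10-C8 bond, and the cyano and methyl groups bending slightly out of line. It also allowed that some conjugation returns in the flat form, with the electron-poor pyridine accepting density from the other ring and trimming the barrier a little. It set the amino and benzimidazole groups aside as remote, and it pictured the starting geometry as strongly twisted though not perpendicular. Its benchmark for the barrier was a doubly ortho-substituted biphenyl on its anti route, eased a little by the thin cyano group.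

Now the calculation. Read each energy as a gas-phase electronic energy and each barrier as the height above the first minimum. The numbers come from OrbMol v2, a neural network potential that learned from ωB97M-V/def2-TZVPD calculations; only one starting conformer was followed. Start and end differ by 0.0 kcal/mol and count as level. The turn takes a climb of 11.8 kcal/mol to the saddle point. At the saddle point C2 faces C1 and C9 faces C5. The twist about C10-C8 is about 60° before the turn, 0° at the saddle point and about 60° after the turn. At the saddle point the dihedral angle C2-C10-C8-C5 comes to 180°. C3···H1 closes to 2.04 Å at the saddle point, and H9···H4 closes to 1.91 Å at the saddle point. The angle C2-C10-C8 goes from 121° before the turn to 125° at the saddle point and to 121° after the turn. C10-C8 reads 1.51 Å at the saddle point, against 1.49 Å before the turn and 1.49 Å after the turn.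

Time to score the forecast. The guess for the barrier, 7.5 kcal/mol, lay 4.3 kcal/mol too low. The forecast of 66° for the twist at the start was about 6° too wide. Only this passage was computed, not the one that brings C2 past C5.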